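Let us start with the bookkeeping, and you can follow it on the labelled reaction `C[CH:6]=[CH2:5].CC[C:4](=O)[C:2]#N>>CC[C:4](=O)[CH2:5][CH:6](C)[C:2]#N`. Two bonds have to be made: C6-C2 forms and C5-C4 forms. One bond has to go: C4-C2 breaks. The fourth bond in play is C6-C5, the double bond of the alkene, which drops to a single bond.

Who brings what? The alkene `C[CH:6]=[CH2:5]` carries C5 as its methylene end and C6 as the carbon that bears the methyl group. The other partner, `CC[C:4](=O)[C:2]#N`, has the carbonyl carbon C4 joined directly to the cyano carbon C2. In the product `CC[C:4](=O)[CH2:5][CH:6](C)[C:2]#N` the acyl group stands on C5 and the cyano group stands on C6. So the alkene is slotted in between C4 and C2. Count the reacting atoms, C2, C4, C5 and C6, and you see that they form a ring of four atoms at the transition state.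

Now the questions, and I want you to hold them open while we walk. Where on the path does the transition state lie? How high is it? Do the two new bonds change side by side, or one after the other? And where does C4-C2 stand while the new bonds are being made?

Two conventions come in here, and then we can go. For the energies, the level is B3LYP-D3(BJ)/def2-SVP in the gas phase and the energies are given in electronic energy, unless something else is named; a barrier is counted from the complex of the two partners. For the bonds, bond orders are Wiberg bond orders in the IAO basis and charges are IAO charges.

We walk from the reactant end toward the product end and stop at the top. What do you look at there? Look at the three distances around the ring of four, and ask of each bond what its order is. In the calculation, at 51% of the stretch of the path in which the bonds change the electronic energy at B3LYP-D3(BJ)/def2-SVP in the gas phase is 52.0 kcal/mol above the complex of the two partners, with C6-C2 at 2.15 Å (bond order 0.26), C5-C4 at 1.69 Å (0.70), C4-C2 at 1.79 Å (0.59). This stop is the saddle point itself: the transition state lies at 51% of the stretch of the path in which the bonds change.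

How high is that, stated as a barrier? The path's own level gives a 52.0 kcal/mol barrier in electronic energy above the complex of the two partners at B3LYP-D3(BJ)/def2-SVP in the gas phase. A second energy on the same geometry puts beside it a 53.3 kcal/mol barrier in electronic energy above the complex of the two partners at ωB97M-V/def2-TZVP//B3LYP-D3(BJ)/def2-SVP in the gas phase.

Now the question of sequence. You have two new bonds, one at each carbon of the alkene, and you want to know which of them moves when. For the pair of new bonds, along the path C5-C4 changes before C6-C2. And how does the acyl end compare with the bond that has to be given up? Here too the computed path speaks: along the path C5-C4 changes before C4-C2.

Is there a resting place anywhere on the way, an intermediate where the molecule could pause? As the computed profile has it, the path runs in one stage.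

One stop is left, close to the product end. What is there to look at? Check the cyano carbon C2: see its distance to C6, its new neighbour, and its distance to C4, the carbonyl carbon that held it in the reactant. Check the acyl bond at C5 as well, and note the energy. Near the end of the walk, at 97% of the stretch of the path in which the bonds change the electronic energy at B3LYP-D3(BJ)/def2-SVP in the gas phase is 0.4 kcal/mol above the complex of the two partners, with C6-C2 at 1.65 Å (bond order 0.94), C5-C4 at 1.53 Å (0.94), C4-C2 at 2.24 Å (0.07).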